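Let us start with what is drawn on the board. The reactant is `[H]/N=[C:3](\C)[C@@H:2](O)[C:6](N)=[O:1]`. C2 is the carbon in the middle: it carries a hydroxyl group and a hydrogen, and it is bonded on one side to C3 and on the other to C6. C3 is the imine carbon, with a methyl group and the doubly bonded nitrogen that bears a hydrogen. C6 is the amide carbon, with an amino group and the carbonyl oxygen O1. The product is `[H]/N=[C:3](\C)[O:1]/[C:6](N)=[CH:2]/O`. Reading one drawing against the other, C3-O1 forms and C2-C3 breaks. C2-C6 rises to a double bond, and C6-O1 drops to a single bond. The whole imine unit moves from carbon to oxygen, and the four reacting atoms O1, C6, C2 and C3 close a ring of four atoms at the transition state.

What would one expect from the structures alone? The forecaster reasoned that a four-centre shift should be costly, because the migrating carbon would have to keep two partial bonds at poor angles. The forecaster thought that an electrophilic C3 and a nucleophilic O1 should bring the cost down somewhat. It reasoned that O1 would attack C3 while the old carbon-carbon bond was still largely intact, and that the cleavage would come only afterwards. The forecaster pictured the imine nitrogen taking up charge in between, so the path was expected to run in two stages through one transition state. The forecaster judged that the transition state should be central, since it expected the heavy-atom motions to be midway at the four-centre geometry.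

Now we walk along the path. We need conventions on the board: the level is B3LYP-D3(BJ)/def2-SVP in the gas phase and the energies are given in electronic energy, unless something else is named; a barrier is counted from the minimum at the reactant end of the path. Also, charges are IAO charges and bond orders are Wiberg bond orders in the IAO basis.

We look at the two ends of the migrating carbon, its old partner C2 and its new partner O1, near the start of the stretch: at 2% of the stretch of the path in which the bonds change the electronic energy at B3LYP-D3(BJ)/def2-SVP in the gas phase is 24.4 kcal/mol above the minimum at the reactant end of the path, with C3-O1 at 2.18 Å (bond order 0.07), C2-C3 at 1.57 Å (0.91).

Where is the top, and how high is it? In the calculation, the transition state comes at 54% of the stretch of the path in which the bonds change. The saddle point stands for a barrier of 79.9 kcal/mol in electronic energy above the minimum at the reactant end of the path at B3LYP-D3(BJ)/def2-SVP in the gas phase. A second functional on the same geometry yields a barrier of 79.3 kcal/mol in electronic energy above the minimum at the reactant end of the path at ωB97M-V/def2-TZVP//B3LYP-D3(BJ)/def2-SVP in the gas phase. On the height, then, the blind forecast of 52.0 kcal/mol for the barrier in electronic energy above the minimum at the reactant end of the path at B3LYP-D3(BJ)/def2-SVP in the gas phase lies 27.9 kcal/mol under the calculated value. The blind forecast that the transition state would be central does not hold: judged by how far the bond changes have come, the transition state is late.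

Do the two bonds change one after the other? For the new bond, C3-O1 reaches half of its change at 42% of the stretch of the path in which the bonds change. For the old one, C2-C3 reaches half of its change at 48% of that stretch. As to the sequence, the blind forecast that C3-O1 would change before C2-C3 along the path has the numbers leaning in its favour: they put C3-O1 ahead, though not by enough on every measure for a firm call. Regarding the shape of the path, the forecast that the path would run in two stages does not hold: the path runs in one stage.

What remains is the product end, where we ask again where C3 stands relative to O1 and to C2, and what the energy is there: at 99% of the stretch of the path in which the bonds change the electronic energy at B3LYP-D3(BJ)/def2-SVP in the gas phase is 64.4 kcal/mol above the minimum at the reactant end of the path, with C3-O1 at 1.40 Å (bond order 0.96), C2-C3 at 2.50 Å (0.03).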